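Start with the structures, and read off for yourself which groups sit on or next to the reacting atoms: `CO[C:3]([O:4][CH2:5][C:7](c1cccnc1)=[CH2:2])=[S:8]>>CO[C:3](=[O:4])[S:8][CH2:2][C:7](c1cccnc1)=[CH2:5]`. As drawn, from left to right, this step is a concerted [3,3] rearrangement of an O-allylic thiono compound to the S-allylic thiolo compound. What does C3 carry? It has a methoxy group, the sulfur S8 by a double bond and the oxygen O4 by a single bond. And beyond O4? That oxygen is joined to the methylene C5, and C5 is joined to C7. C7 bears a pyridine ring and holds the terminal methylene C2 by a double bond. You now have all six reacting atoms in view: S8, C3, O4, C5, C7 and C2. What is new in the product? S8-C2 forms, and S8-C3 drops to a single bond. The sulfur now stands between C3 and the methylene C2. O4-C5 breaks, and C3-O4 rises to a double bond, a carbonyl on C3. C5-C7 rises to a double bond, and C7-C2 drops to a single bond. C5 is now the terminal methylene. Geometries from B3LYP-D3(BJ)/def2-SVP; on them electronic energies in the gas phase, barriers from the reactant at its lowest located minimum. The barrier of this step: 25.4 kcal/mol at B3LYP-D3(BJ)/def2-SVP; 29.8 kcal/mol at ωB97M-V/def2-TZVP; the move, +4.4 kcal/mol. Among the 201 steps of its class computed alike the median move is +5.1 kcal/mol; between +4.1 kcal/mol and +5.8 kcal/mol lie eight of ten: this step lies inside that span. What carries over to a next step computed alike is the barrier at B3LYP-D3(BJ)/def2-SVP plus the class's median, with an allowance of 1.0 kcal/mol, as an estimate of the barrier at ωB97M-V/def2-TZVP: in the class itself that held for eight of ten or more of the steps. If nothing is added, this step's barrier at B3LYP-D3(BJ)/def2-SVP is 4.4 kcal/mol off the one at ωB97M-V/def2-TZVP; the sum with the median, 30.5 kcal/mol, is 0.7 kcal/mol off, within the allowance. This step does not belong to the 201 steps counted.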